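Groups at the reacting atoms, straight off the drawing: `Fc1cccc([NH2+:7][BH3-:5])c1.C[C:8](C(F)(F)F)=[O:3]>>Fc1cccc([NH:7][BH2:5])c1.C[C@H:8](C(F)(F)F)[OH:3]`. As drawn, from left to right, this step is a transfer of two hydrogens from an amine borane to a carbonyl group.

Left molecule, `[BH3-:5][NH2+:7]c1cccc(F)c1`: N7 carries the aryl ring, H7, a second hydrogen and B5, and it has the formal plus charge. B5 has the formal minus charge and carries H5 and two further hydrogens. The aryl ring is a six-membered carbon ring with one fluorine on it. That fluorine stands meta to the ring carbon bearing the nitrogen, and the ring itself has no labelled bond on the list of changes.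

Right molecule, `C[C:8](=[O:3])C(F)(F)F`: a ketone. C8 is the carbonyl carbon, with a methyl group and a trifluoromethyl group on it and a double bond to O3. O3 carries nothing else.

Which bonds have to change? One hydrogen comes from nitrogen and one from boron, and they end up on the two atoms of the carbonyl group. H7 goes from N7 to O3: H7-N7 breaks and H7-O3 forms. H5 goes from B5 to C8: B5-H5 breaks and H5-C8 forms. That makes two bonds broken and two formed, all in the same step. C8-O3 drops to a single bond.

New in the products: `[BH2:5][NH:7]c1cccc(F)c1` carries no formal charges, with one hydrogen left on N7 and two on B5. In the alcohol `C[C@@H:8]([OH:3])C(F)(F)F`, C8 now bears the former H5 and is a stereocentre as drawn, and O3 bears the former H7.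

Gas phase, electronic energies, barriers from the complex of the two partners; the geometries come from B3LYP-D3(BJ)/def2-SVP. The two molecules first bind to a complex that lies 10.4 kcal/mol below them at M06-2X/def2-TZVP; the saddle point lies above that complex and 0.9 kcal/mol below the separated molecules: hence the barriers here count from the complex. At M06-2X/def2-TZVP this step's barrier is 9.5 kcal/mol, at ωB97M-V/def2-TZVP 11.0 kcal/mol: a move by +1.5 kcal/mol. The class's own record, 155 steps computed alike: a median move of +2.3 kcal/mol, eight of ten from +1.7 kcal/mol to +2.9 kcal/mol: this step lies under the lower end of that span. In eight of ten or more of these steps the class's median, added to the barrier at M06-2X/def2-TZVP, gave the barrier at ωB97M-V/def2-TZVP to within 0.6 kcal/mol: on a next step of the class computed alike allow for that much. On this step itself 9.5 kcal/mol with the median added gives 11.8 kcal/mol, 0.8 kcal/mol from the 11.0 kcal/mol at ωB97M-V/def2-TZVP: outside that allowance; taken as it is, the barrier at M06-2X/def2-TZVP misses that at ωB97M-V/def2-TZVP by 1.5 kcal/mol; this step is one of the 155 steps counted.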